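A: Here is the step as drawn: `C[SiH:8](C)[O:1]/[CH:3]=[CH:2]\[C:9](c1ccc(F)cc1)=[O:6]>>C[SiH:8](C)[O:6]/[C:9](c1ccc(F)cc1)=[CH:2]\[CH:3]=[O:1]`. On the left, Si8 carries two methyl groups and a hydrogen and sits on O1. O1 is joined to C3, a carbon with one hydrogen, and C3 is double-bonded to C2. C2 is joined to C9, which holds the fluorophenyl ring and the carbonyl oxygen O6.

B: And on the right?

A: Si8 now sits on O6, and O1 is a carbonyl oxygen on C3. Three carbons stand between the two oxygens: C3, C2 and C9. O6-Si8 forms and O1-Si8 breaks. C9-C2 rises to a double bond, and C3-O1 rises to a double bond. O6-C9 drops to a single bond, and C2-C3 drops to a single bond.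

A: As drawn, from left to right, this step is a 1,5-shift of a silyl group between the two oxygens of a silyl enol ether of a 1,3-dicarbonyl compound.

B: How high is the saddle point between those two ends? And which number do we call the barrier? Does that number stay put when we change the kind of energy?

A: Start from the bare electronic energy. Unless something else is named, an energy here is an electronic energy at ωB97M-V/def2-TZVP on geometries from B3LYP-D3(BJ)/def2-SVP in the gas phase, and a barrier is counted from the reactant at its lowest located minimum. For this step the calculation finds a 7.5 kcal/mol barrier in electronic energy above the reactant at its lowest located minimum at ωB97M-V/def2-TZVP//B3LYP-D3(BJ)/def2-SVP in the gas phase.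

B: What does zero-point energy do to that?

A: Zero-point energy is the vibrational energy a molecule retains even in its lowest vibrational state. With it included, the step has a 7.5 kcal/mol barrier in electronic energy with zero-point energy above the reactant at its lowest located minimum at ωB97M-V/def2-TZVP//B3LYP-D3(BJ)/def2-SVP in the gas phase. Going from electronic energy to electronic energy with zero-point energy at B3LYP-D3(BJ)/def2-SVP in the gas phase moves the barrier, counted from the reactant at its lowest located minimum, by 0.0 kcal/mol, which counts as about the same.

B: Enthalpy next?

A: The step carries a 6.8 kcal/mol barrier in enthalpy above the reactant at its lowest located minimum at ωB97M-V/def2-TZVP//B3LYP-D3(BJ)/def2-SVP in the gas phase. Going from electronic energy to enthalpy at B3LYP-D3(BJ)/def2-SVP in the gas phase moves the barrier, counted from the reactant at its lowest located minimum, by 0.7 kcal/mol, which counts as about the same.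

B: And free energy, in the plain harmonic treatment?

A: Here we have a 10.4 kcal/mol barrier in free energy (harmonic, 1 atm) above the reactant at its lowest located minimum at ωB97M-V/def2-TZVP//B3LYP-D3(BJ)/def2-SVP in the gas phase. Going from electronic energy to free energy (harmonic, 1 atm) at B3LYP-D3(BJ)/def2-SVP in the gas phase raises the barrier, counted from the reactant at its lowest located minimum, by 2.9 kcal/mol.

B: Does the treatment of the low modes move it?

A: With the low modes after Grimme, the step has a 9.2 kcal/mol barrier in free energy (low modes after Grimme, 1 atm) above the reactant at its lowest located minimum at ωB97M-V/def2-TZVP//B3LYP-D3(BJ)/def2-SVP in the gas phase. Going from electronic energy to free energy (low modes after Grimme, 1 atm) at B3LYP-D3(BJ)/def2-SVP in the gas phase raises the barrier, counted from the reactant at its lowest located minimum, by 1.7 kcal/mol.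

B: That leaves the standard state. What happens when we change it?

A: The harmonic treatment now gives a 10.4 kcal/mol barrier in free energy (harmonic, 1 M) above the reactant at its lowest located minimum at ωB97M-V/def2-TZVP//B3LYP-D3(BJ)/def2-SVP in the gas phase. With the Grimme treatment, the calculation arrives at a 9.2 kcal/mol barrier in free energy (low modes after Grimme, 1 M) above the reactant at its lowest located minimum at ωB97M-V/def2-TZVP//B3LYP-D3(BJ)/def2-SVP in the gas phase.

B: Where does the step lead, once the silicon stands on O6?

A: The step ends with a reaction energy in electronic energy between the minima at the two ends of the path at B3LYP-D3(BJ)/def2-SVP in the gas phase that comes to 0.5 kcal/mol. The same path carries a reaction energy in electronic energy between the minima at the two ends of the path at ωB97M-V/def2-TZVP//B3LYP-D3(BJ)/def2-SVP in the gas phase that comes to 1.0 kcal/mol.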